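What can be read off the drawing before any number is asked for? The reactant `c1ccc(O[C@@H:9]([O:7][CH:4]=[CH2:3])[CH:1]=[CH2:8])cc1` has one carbon, C9, that carries three things besides its hydrogen: a phenoxy group, the oxygen O7, and the vinyl group made of C1 and C8. O7 in turn bears a second vinyl group, C4 and its terminal carbon C3. In the product `c1ccc(O/[CH:9]=[CH:1]\[CH2:8][CH2:3][CH:4]=[O:7])cc1` the two terminal carbons are joined, C4 and O7 make up an aldehyde, and the phenoxy group sits on a double bond between C9 and C1.

Which bonds must change? C3-C8 forms and O7-C9 breaks. C4-O7 rises to a double bond, and so does C9-C1. C3-C4 drops to a single bond, and C1-C8 drops to a single bond as well. The six reacting atoms form a ring of six atoms at the transition state, and its shape is a boat.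

What would one say with the structures alone? The forecaster reasoned that the phenoxy oxygen on C9 should support positive character there as the bond to O7 stretches, so that the cleavage would run ahead of the carbon-carbon bond formation. It reasoned that the product's new carbonyl and enol ether should make the step release energy, and it expected an early transition state on that ground. For the barrier, the forecaster thought the phenoxy group would weaken the breaking bond, while the boat shape should add a cost of its own. The forecaster judged that the donor would not be strong enough to split the step, so a single stage without an intermediate was expected.

Before any of this can be tested, two conventions have to be fixed. On the energies: unless something else is named, an energy here is an electronic energy at B3LYP-D3(BJ)/def2-SVP in the gas phase, and a barrier is counted from the minimum at the reactant end of the path. On the electronic measures: charges are IAO charges and bond orders are Wiberg bond orders in the IAO basis.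

Where do the atoms stand at the start of the stretch? The two bonds to look at are the one between the terminal carbons and the one from O7 to C9: 4% into the stretch of the path in which the bonds change, the electronic energy at B3LYP-D3(BJ)/def2-SVP in the gas phase stands at 12.6 kcal/mol above the minimum at the reactant end of the path; C3-C8 is 2.83 Å long (bond order 0.03), O7-C9 is 1.53 Å long (0.82).

How high is the top? At the saddle point the calculation finds a barrier of 26.2 kcal/mol in electronic energy above the minimum at the reactant end of the path at B3LYP-D3(BJ)/def2-SVP in the gas phase. A second level, on the same geometry, yields a barrier of 33.1 kcal/mol in electronic energy above the minimum at the reactant end of the path at ωB97M-V/def2-TZVP//B3LYP-D3(BJ)/def2-SVP in the gas phase. The blind forecast of 28.0 kcal/mol for the barrier in electronic energy above the minimum at the reactant end of the path at B3LYP-D3(BJ)/def2-SVP in the gas phase came out 1.8 kcal/mol too high, which counts as a hit.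

Where on the path does that top lie? The blind forecast that the transition state would be early does not hold: judged by how far the bond changes have come, the transition state is central.

What remains to be seen beyond the top is the state of the same two bonds on the product side: 74% into the stretch of the path in which the bonds change, the electronic energy at B3LYP-D3(BJ)/def2-SVP in the gas phase stands at 17.0 kcal/mol above the minimum at the reactant end of the path; C3-C8 is 2.09 Å long (bond order 0.64), O7-C9 is 2.33 Å long (0.08).

Now the sequence of the two bonds. The blind forecast that O7-C9 would change before C3-C8 along the path holds: along the path O7-C9 changes before C3-C8.

Is there any halt along the way? As to the form of the path, the forecast that the path would run in one stage holds: the path has a single stage.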